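`C1CCC([C@@H:2]([CH:5]=[CH2:8])[S:3][C:4]#[N:1])C1>>C1CCC(/[CH:2]=[CH:5]/[CH2:8][N:1]=[C:4]=[S:3])C1`

`Clc1cccc([C@H:2]([CH:5]=[CH2:8])[S:3][C:4]#[N:1])c1>>Clc1cccc(/[CH:2]=[CH:5]/[CH2:8][N:1]=[C:4]=[S:3])c1`

As drawn, from left to right, either reaction is a [3,3]-sigmatropic rearrangement of an allylic cyanate or thiocyanate to an isocyanate or isothiocyanate.

The single change between the two structures is the group on C2: the cyclopentyl member carries a saturated ring of five carbons there, the 3-chlorophenyl member a benzene ring bearing one chlorine. Each reactant is an allylic thiocyanate. C2 holds one hydrogen, the varied group, the sulfur S3 and the vinyl carbon C5, and C5 is doubly bonded to the terminal methylene carbon C8. S3 is bonded to C4, the carbon of the cyano group, whose nitrogen is N1. In both reactions N1-C8 forms and S3-C2 breaks in the same step, and the reacting atoms form a ring of six atoms at the transition state. C5-C8 drops to a single bond. C2-C5 rises to a double bond. C4-S3 rises to a double bond. N1-C4 is drawn triple in the reactant and double in the product. The varied group is attached directly to C2, an atom that loses a bond. In the 3-chlorophenyl member, one ring carbon separates the chlorine-bearing carbon from the ring carbon bonded to C2. Each product is an allylic isothiocyanate: C8 carries the nitrogen N1, and a trans double bond joins C5 to C2, which bears the varied group.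

Each structure is the one optimised at B3LYP-D3(BJ)/def2-SVP, whatever the level of its energy; all barriers here are electronic energies in the gas phase; the zero of both barriers is the reactant at its lowest located minimum; two barriers that lie 1.0 kcal/mol or less apart count as too close to call. The barriers at B3LYP-D3(BJ)/def2-SVP are 16.3 kcal/mol for the cyclopentyl member and 12.3 kcal/mol for the 3-chlorophenyl member; between the two lies a gap of 4.0 kcal/mol, the 3-chlorophenyl member being the lower. At B3LYP-D3(BJ)/def2-TZVP, the cyclopentyl member has a barrier of 16.5 kcal/mol and the 3-chlorophenyl member one of 13.2 kcal/mol: the 3-chlorophenyl member has the lower barrier, by 3.3 kcal/mol. Going from B3LYP-D3(BJ)/def2-SVP to B3LYP-D3(BJ)/def2-TZVP, the barrier of the cyclopentyl member moves by +0.2 kcal/mol, that of the 3-chlorophenyl member by +0.9 kcal/mol; the gap between the two, counted as the 3-chlorophenyl member's barrier less the cyclopentyl member's, changes from -4.0 kcal/mol to -3.3 kcal/mol, by 0.7 kcal/mol. Taking the counted pairs of the class together, 209 pairs of 152 reactions, the sizes of the moves have these medians: 2.0 kcal/mol for a barrier, 0.4 kcal/mol for a gap; for eight of ten gaps the move is 0.7 kcal/mol or less; 143 of the pairs have a gap that is called at B3LYP-D3(BJ)/def2-SVP: at B3LYP-D3(BJ)/def2-TZVP the order is kept in 136 of these, turned round in none and too close to call in 7; this pair is one of those counted. For a further pair of this class, the gap at B3LYP-D3(BJ)/def2-SVP carries over to B3LYP-D3(BJ)/def2-TZVP as it is, within 0.7 kcal/mol in eight cases of ten; against a gap's 0.4 kcal/mol, a barrier's own median move is 2.0 kcal/mol: twice as much or more; what is counted is what the change of level does to a pair's gap, not the error of either level. This pair's gap moves by 0.7 kcal/mol, within the allowance of 0.7 kcal/mol; the order of the two holds, with the 3-chlorophenyl member the lower at B3LYP-D3(BJ)/def2-SVP as at B3LYP-D3(BJ)/def2-TZVP.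

How often such an estimate holds was counted on some computed cases of the class; for further cases it may hold less often.

The barriers are better taken from ωB97M-V/def2-TZVP, which on the same geometries gives 24.8 kcal/mol for the cyclopentyl member and 22.7 kcal/mol for the 3-chlorophenyl member.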